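The forecaster saw the structures of the two molecules and the list of bonds that change, and it saw no number from any calculation. Partner A is `C=C(C)[CH2:9][OH:4]`, which bears H9, O4, H4 and C9, and partner B is `[H]/[N:8]=[CH:5]\O`, which bears C5 and N8. In partner A, C9 carries the hydroxyl oxygen O4 with its hydrogen H4, the hydrogen H9, and an isopropenyl group, a carbon bearing a methyl group and a methylene end. In partner B, C5 carries a hydroxyl group and is doubly bonded to N8, which bears one hydrogen. Two bonds form, C5-H9 and N8-H4, and two break, C9-H9 and H4-O4. C9-O4 gains double-bond character, and C5-N8 drops to a single bond. The products are `[NH2:8][CH2:5]O` and `C=C(C)[CH:9]=[O:4]`. At the transition state the reacting atoms form a ring of six atoms: C5, H9, C9, O4, H4 and N8.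

The forecaster pictured a double hydrogen transfer in which H9 would pass to C5 and H4 would pass to N8. It reasoned that such a transfer between neutral partners would be costly because two strong sigma bonds would be partly broken at once. The forecaster argued that the isopropenyl group on C9 would ease the loss of H9 through conjugation in the forming carbonyl compound. It judged that the hydroxyl group on C5 would make that carbon a weaker acceptor of H9 and would push the barrier back up. The forecaster concluded that these effects would settle on a single estimate of the barrier above the complex of the two partners. The forecaster reasoned that the transfer of H9 would be the harder part, so H9 should stand roughly midway between C9 and C5 with the new C5-H9 bond still stretched. The forecaster expected the proton to be further along on its way to nitrogen, since N8 would be a good proton acceptor. It concluded that the transition state would be central and would clearly resemble neither reactants nor products.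

Energies are given in electronic energy at ωB97M-V/def2-TZVP//B3LYP-D3(BJ)/def2-SVP in the gas phase, unless something else is named, and a barrier is counted from the complex of the two partners. The frontier orbitals offer a view of the two partners before they meet. Partner A has the HOMO of partner A at -6.9 eV at B3LYP-D3(BJ)/def2-SVP and the LUMO of partner A at 0.3 eV at B3LYP-D3(BJ)/def2-SVP. Partner B has the HOMO of partner B at -7.6 eV at B3LYP-D3(BJ)/def2-SVP and the LUMO of partner B at 0.5 eV at B3LYP-D3(BJ)/def2-SVP. The gap from the HOMO of partner A to the LUMO of partner B at B3LYP-D3(BJ)/def2-SVP, 7.4 eV, is smaller than the gap from the HOMO of partner B to the LUMO of partner A at B3LYP-D3(BJ)/def2-SVP, 8.0 eV.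

The energy of the saddle point splits into the deformation of each partner and the contact between the deformed pair. The 68.3 kcal/mol of electronic energy to distort partner A, the 14.6 kcal/mol of electronic energy to distort partner B and the electronic interaction energy of -61.5 kcal/mol between them add up to the barrier of 21.4 kcal/mol in electronic energy above the separated molecules at B3LYP-D3(BJ)/def2-SVP in the gas phase. The complex of the two partners faces a barrier in electronic energy above the complex of the two partners at ωB97M-V/def2-TZVP//B3LYP-D3(BJ)/def2-SVP in the gas phase that comes to 41.1 kcal/mol. The blind forecast of 37.0 kcal/mol for the barrier in electronic energy above the complex of the two partners at ωB97M-V/def2-TZVP//B3LYP-D3(BJ)/def2-SVP in the gas phase was 4.1 kcal/mol too low. The step closes with a 3.1 kcal/mol reaction energy in electronic energy between the minima at the two ends of the path at ωB97M-V/def2-TZVP//B3LYP-D3(BJ)/def2-SVP in the gas phase.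

The geometry of the ring comes next, beginning with the bonds that form. For the bond from C5 to H9, the path offers a C5-H9 distance of 1.11 Å at the product end of the path and a C5-H9 distance of 1.49 Å at the transition state. The forecast of 1.38 Å for C5-H9 was 0.11 Å too short. The bond from N8 to H4 comes out with an N8-H4 distance of 1.02 Å at the product end of the path and an N8-H4 distance of 1.14 Å at the transition state. The forecast of 1.25 Å for N8-H4 was 0.11 Å too long. On the breaking side, the path begins with a C9-H9 distance of 1.11 Å at the reactant end of the path and an H4-O4 distance of 0.98 Å. At the saddle point the optimised structure has a C9-H9 distance of 1.28 Å at the transition state and an H4-O4 distance of 1.38 Å.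

Bond orders and charges complete the description of the ring: the bond orders are of Wiberg's kind, in the IAO basis and the charges are IAO charges, at B3LYP-D3(BJ)/def2-SVP. Among the bonds to the two moving hydrogens, the bond order of C5-H9 at the transition state, 0.34, is smaller than that of N8-H4, 0.62, and the bond order of C9-H9 at the transition state, 0.56, is larger than that of H4-O4, 0.28. The two bonds that join heavy atoms of the ring carry a bond order of 1.31 for C9-O4 at the transition state and a bond order of 1.33 for C5-N8. The carbon that gives up H9 shows a charge of -0.03 e on C9 at the reactant end of the path and a charge of 0.09 e on C9 at the transition state. The hydroxyl oxygen of partner A shows a charge of -0.54 e on O4 at the reactant end of the path and a charge of -0.53 e on O4 at the transition state.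

The remaining question is the position of the saddle point along the path, and the bonds to the two hydrogens answer it. For the transfer of H9, C5-H9 stands at 37% of its change in bond order and C9-H9 stands at 40% of its change in bond order. For the transfer of H4, N8-H4 stands at 65% of its change in bond order and H4-O4 stands at 66% of its change in bond order. At the transition state, C9-H9 and C5-H9 are about equally far along, and at the transition state, H4-O4 and N8-H4 are about equally far along. The four forming and breaking bonds have made 52% of their change in bond order on average at the transition state. The blind forecast that the transition state would be central holds: the transition state is central.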